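Start with what forms and what breaks, and keep your eye on the labelled atoms in this step: `[Au+:3]<-1(<-[C:5](C)#[C:1]1c1cc(c(cc1[NH2:2])C(c1cc(ccc1)Cl)=O)N1CCC(CC1)C)<-[P:4](C(C)C)(C(C)C)C(C)C>>[Au:3]([C:1]1c2cc(c(C(c3cccc(c3)Cl)=O)cc2[NH2+:2][C:5]=1C)N1CCC(C)CC1)<-[P:4](C(C)C)(C(C)C)C(C)C`

As drawn, C5-N2 forms, and Au3-C5 breaks. The source of energies and structures is OrbMol v2 (a neural network potential).

What sits on the metal? At the start Au3 holds triisopropylphosphine. The same gold atom also holds the alkyne C1-C5 side-on, and that alkyne has a methyl group on C5 and a benzene ring on C1. Now walk around that ring. The carbon next door to the one carrying C1 holds the amino group N2. Further round, neighbouring ring carbons carry a chlorobenzoyl group and a methylpiperidine ring, attached through its nitrogen. Those groups stay as drawn from start to end. The step is the attack of an ortho heteroatom on an aryl alkyne bound to gold.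

Now look at the end of the drawing. There Au3 sits on C1 alone, with its phosphine still in place, and N2 keeps its two hydrogens. A new ring runs through N2, C5, C1 and the two benzene carbons between them. The whole is a cation with one charge, computed without a counterion.

The drawing gives you only the two ends, and it leaves the path between them open. How far has N2 travelled toward C5? C5-N2 is 2.34 Å at the transition state and 1.52 Å after the step. And when does the gold let go of C5? Au3-C5 passes from 2.28 Å before the step to 2.77 Å at the saddle point and to 3.11 Å after the step. Where does the metal settle instead? Au3-C1 runs from 2.26 Å through 2.11 Å at the transition state to 2.06 Å. What becomes of the alkyne? C1-C5 runs from 1.23 Å before the step to 1.26 Å at the saddle point and to 1.33 Å after the step. How does the gold swing around C1? The angle Au3-C1-C5 passes from 75° through 108° in the transition state to 131°. Does the phosphine stay with the metal throughout? At the transition state Au3-P4 is 2.31 Å; it is 2.32 Å before the step and 2.32 Å after the step. And what does the axis through gold look like? The angle P4-Au3-C1 moves from 172° at the transition state to 174° after the step.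

What does all of this cost you in energy? OrbMol v2 imitates ωB97M-V/def2-TZVPD; a small network trained at that level on like steps corrected its electronic energies. Zero-point energy is left out of the electronic energies. Counting starts at the first minimum, in gas-phase electronic energy. The path climbs to a saddle point 8.9 kcal/mol above the start. One initial conformer stands behind the barrier. Counted from the start, the final form is 12.5 kcal/mol lower. The final form faces an activation barrier of 21.4 kcal/mol for the way back. The remaining steps of the cycle were left out.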